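Notes to self, the reaction as drawn: `Brc1ccc[c:3]([N:5]=[N+:9]=[N-:7])[n:6]1>>Brc1ccc[c:3]2[n:5][n:9][n:7][n:6]12`.

Bonds to make and break: N6-N7 has to be made, and the drawing has no bond that must be broken outright. The step drawn here, read from left to right, is an azide-tetrazole ring closure.

One molecule goes in and one comes out, with the same atoms, so nothing is lost and no partner arrives from outside. The reactant is a pyridine ring carrying two substituents, an azide group and a bromine atom. Start with the ring atoms. N6 is the ring nitrogen, with two ring neighbours, no hydrogen and no substituent. C3 is one of those neighbours. The other neighbour of N6 is the ring carbon that bears the bromine. The three remaining ring carbons each carry a hydrogen, and one of them is bonded to C3.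

Now the azide group. It hangs from C3 through N5, and the chain runs N5, N9, N7. N9 carries the formal plus charge and N7 the formal minus charge. N7 is the end of the chain, bonded to N9 alone. So the reacting atoms sit on adjacent positions: the azide group is on C3, and its chain end reaches back to N6, the atom next to C3.

Closing N6-N7 gives N7 a second neighbour and N6 a third, and the bromine-bearing carbon stays bonded to N6. The product has no formal charges as drawn. It is bicyclic: a five-membered ring fused to the six-membered ring. The new ring runs C3, N5, N9, N7, N6, and C3 and N6 are the two atoms shared by both rings. C3-N5 gains double-bond character. N9-N7 also belongs to the bonds that change, by the computed bond orders, and it stays a bond between the same two atoms in the product. The bromine stays on its carbon throughout, so the product has it on the ring carbon directly bonded to N6, the atom that carries the new bond.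

At B3LYP-D3(BJ)/def2-SVP in the gas phase: electronic energies, counted from the minimum at the reactant end of the path; a bond's progress is the share made of its change in Wiberg bond order between the path's two ends. 22.7 kcal/mol up to the saddle point, +6.3 kcal/mol from end to end of the path. The saddle point has N6-N7 at 1.93 Å (bond order 0.48). At the saddle point the forming bond has come 39% of its way; its class, 382 steps computed alike, has a median of 36%, with eight of ten from 23% to 39%: this step lies at the upper edge of that span, within a point of its end. Of these steps the half with a reaction energy of +0.9 kcal/mol or under has its saddle points at a median of 25%, the other half at 38%: in this class the bonds have come less far at the saddle points of the steps with the lower reaction energies; this step is of the half with the higher reaction energies. Three classes computed alike, in the order of their median reaction energies, each with that median and with the median of how far the bonds have come at its saddle points: a 1,3-dipolar cycloaddition of a nitrile oxide to an alkene, 1,461 steps: -34.6 kcal/mol, 26%; a hetero-Diels-Alder reaction of a diene with a heterodienophile, 614 steps: -15.4 kcal/mol, 43%; this step's class, 382 steps: +0.9 kcal/mol, 36%. Within 13 points of the median of this step's class: there lie eight of ten or more of its steps, and so much a next step of the class has to allow for; less far the lower that next step's reaction energy. At the more reliable ωB97M-V/def2-TZVP the median reaction energy for this step's class would be about -5 kcal/mol in place of +0.9 kcal/mol, so over half of the steps counted for it are downhill, not uphill. At ωB97M-V/def2-TZVP the median reaction energy for the 1,3-dipolar cycloaddition of a nitrile oxide to an alkene would be about -45 kcal/mol in place of -34.6 kcal/mol.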